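`CC(C)[C:4]1([N+:8](C)(C)[O-:6])CC[CH2:1]1>>CC(C)[C:4]1=[CH:1]CC1.C[N:8](C)[OH:6]`

`C[C:4]1([N+:8](C)(C)[O-:6])CC[CH2:1]1>>C[C:4]1=[CH:1]CC1.C[N:8](C)[OH:6]`

As drawn, from left to right, either reaction is a Cope elimination.

The single change between the two structures is the group on C4: the isopropyl member carries an isopropyl group there, the methyl member a methyl group. Each starting material is an amine oxide built on a four-membered carbon ring. C4 is a ring carbon and holds the nitrogen, N8, which bears two methyl groups and the oxygen O6; N8 has the formal plus charge and O6 the formal minus charge. Next to C4 in the ring stands C1, a methylene carbon carrying the hydrogen H1. In both members the oxygen takes that hydrogen: H1-O6 forms, H1-C1 breaks, C4-N8 breaks, and C1-C4 rises to a double bond. The changed group sits directly on a reacting atom, C4, the carbon that loses its bond to nitrogen, and one bond away from C1, the carbon that gives up the hydrogen. The group's own bond to C4 stays in place. The products are a cyclobutene with the isopropyl or methyl group on its double bond, and dimethylhydroxylamine, which both members give.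

A barrier means, for both members, the height above the reactant at its lowest located minimum; one set of geometries, from B3LYP-D3(BJ)/def2-SVP, serves both kinds of energy, and the harmonic frequencies come from there too; which barrier is the lower is said only for gaps over 1.0 kcal/mol; the barriers are given at B3LYP-D3(BJ)/def2-SVP, in the gas phase, all of them; for the free energies every molecule counts as an ideal gas at 1 atm and 298.15 K.

In electronic energy, the isopropyl member has a barrier of 17.9 kcal/mol and the methyl member one of 23.5 kcal/mol; between the two lies a gap of 5.6 kcal/mol, the isopropyl member being the lower.

In free energy the calculation gives 12.8 kcal/mol for the isopropyl member and 18.3 kcal/mol for the methyl member; the gap is 5.5 kcal/mol, and the lower barrier is the isopropyl member's.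

Between electronic energy and free energy the two barriers move by -5.1 kcal/mol (the isopropyl member) and -5.2 kcal/mol (the methyl member); the methyl member's barrier less the isopropyl member's makes a gap of +5.6 kcal/mol before the change and of +5.5 kcal/mol after, a move of 0.1 kcal/mol.

Over 65 counted pairs, made of 82 reactions of this class, a barrier's move has a median size of 4.5 kcal/mol, a gap's move one of 0.9 kcal/mol, and eight of ten gaps move by no more than 1.5 kcal/mol; where the gap is called in electronic energy, in 57 pairs, the order holds in free energy in 46, turns in none and is too close to call in 11; this pair is among those counted.

Where a further pair of the class comes in, the gap in electronic energy carries over to free energy as it is, within 1.5 kcal/mol in eight cases of ten; a single barrier is another matter: its median move, 4.5 kcal/mol, is at least twice the gap's, 0.9 kcal/mol; what is counted is what the change of the kind of energy does to a pair's gap, not the error of the harmonic treatment.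

With 0.1 kcal/mol, the move of this pair's gap lies within the allowance of 1.5 kcal/mol; the isopropyl member has the lower barrier in electronic energy and in free energy alike: the order holds.

How often such an estimate holds was counted on some computed cases of the class; for further cases it may hold less often.

On the same geometries the more reliable ωB97M-V/def2-TZVP gives electronic barriers of 27.9 kcal/mol for the isopropyl member and 33.6 kcal/mol for the methyl member.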